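The question is how the reaction `C=C/[CH:4]=[N+:6](/C)[O-:5].c1cc([C:3]#[CH:7])co1>>C=C[C@H:4]1[N:6](C)[O:5][CH:7]=[C:3]1c1ccoc1` runs from the reactant end of its path toward the product end, how high its barrier stands and where its transition state lies.

At the reactant end stand two separate molecules. In `C=C/[CH:4]=[N+:6](/C)[O-:5]`, C4 carries a hydrogen and a vinyl group and is double-bonded to N6. N6 carries a methyl group and O5, with a formal positive charge on N6 and a formal negative charge on O5. The atoms C4, N6 and O5 thus form a chain of three, with C4 and O5 at its two ends. In `c1cc([C:3]#[CH:7])co1`, C3 and C7 share a triple bond. C7 carries a hydrogen, and C3 carries the furan ring.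

The product `C=C[C@@H:4]1[C:3](c2ccoc2)=[CH:7][O:5][N:6]1C` holds a new five-membered ring, which runs through C4, N6, O5, C7 and C3 and carries no formal charges. C4 keeps the vinyl group and is a stereocentre as drawn, N6 keeps the methyl group, and C3 keeps the furan ring. Two bonds form, C4-C3 and O5-C7. C4-N6 drops to a single bond. C3-C7 is drawn triple on the left and double on the right.

As drawn, from left to right, this step is a 1,3-dipolar cycloaddition of a nitrone to an alkyne.

The setting, unless another is named: electronic energy, B3LYP-D3(BJ)/def2-SVP, the gas phase, with a barrier measured from the complex of the two partners. The bond orders are of Wiberg's kind, in the IAO basis.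

The pairs of atoms to look at along the path are C4 with C3 and O5 with C7. 26% of the way along the stretch of the path in which the bonds change, the electronic energy at B3LYP-D3(BJ)/def2-SVP in the gas phase lies 15.0 kcal/mol above the complex of the two partners; C4-C3 measures 2.52 Å (bond order 0.13), O5-C7 measures 2.05 Å (0.27).

Where does the transition state lie? The transition state lies at 40% of the stretch of the path in which the bonds change.

How high does the energy stand there? The calculation gives a 17.5 kcal/mol barrier above the complex of the two partners, in electronic energy at B3LYP-D3(BJ)/def2-SVP in the gas phase. Beside it stands a 20.4 kcal/mol barrier above the complex of the two partners, in electronic energy at ωB97M-V/def2-TZVP//B3LYP-D3(BJ)/def2-SVP in the gas phase.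

How far have the forming bonds changed at that point? At the transition state the two forming bonds stand, on average, at 34% of their change in bond order; under 40% counts as early and over 60% as late, so it is early; the per cent of the stretch measures something else, the place on the way. The path has a single stage.

The same pairs, C4 with C3 and O5 with C7, are the ones to look at again further along. 97% of the way along the stretch of the path in which the bonds change, the electronic energy at B3LYP-D3(BJ)/def2-SVP in the gas phase lies 24.0 kcal/mol below the complex of the two partners; C4-C3 measures 1.58 Å (bond order 0.91), O5-C7 measures 1.39 Å (1.04).

The point at 97% of that stretch is not the path's end: its energy stands 10.8 kcal/mol above the minimum at the product end of the path. The step has a reaction energy that comes to -34.8 kcal/mol between the minima at the two ends of the path, in electronic energy at B3LYP-D3(BJ)/def2-SVP in the gas phase.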